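The bonds to be made and broken are all named by the atom labels of this drawing: `C1CC([C:2]#[N+:3][S-:9])C1.CC(C)(C)[C:8]#[CH:6]>>CC(C)(C)[c:8]1[s:9][n:3][c:2](C2CCC2)[cH:6]1`. As drawn, from left to right, this step is a 1,3-dipolar cycloaddition of a nitrile sulfide to an alkyne. C2-C6 and S9-C8 are the two new bonds, and no bond is drawn as breaking outright. The nitrile sulfide `[S-:9][N+:3]#[C:2]C1CCC1` has a chain of three reacting atoms: C2, N3 and S9. C2 carries a cyclobutyl group, a four-membered carbon ring, and is triply bonded to N3. N3 bears the formal positive charge and S9 the formal negative charge. The alkyne `[CH:6]#[C:8]C(C)(C)C` is a terminal one: C6 carries a hydrogen, and C8 carries a tert-butyl group. C2-N3 and C6-C8, each drawn as a triple bond on the left, are bonds of a five-membered ring in the product `CC(C)(C)[c:8]1[cH:6][c:2](C2CCC2)[n:3][s:9]1`, and that product has no formal charges. The drawn product has the tert-butyl group on C8, bonded to sulfur. The cyclobutyl group stays on C2, bonded to nitrogen, and C6 keeps its hydrogen between C2 and C8. Every structure stays as optimised in the gas phase; a solvent model changes the energy alone; barriers are told in electronic energy, at B3LYP-D3(BJ)/def2-SVP; as its zero a barrier has the separated molecules. For this step the calculation gives a barrier of 5.6 kcal/mol in the gas phase and of 8.5 kcal/mol in a conductor-like polarizable continuum model of acetonitrile; the shift with the change of medium is +2.9 kcal/mol. With 413 steps of this class counted, the shifts centre on a median of +2.5 kcal/mol, with eight of ten inside +1.9 kcal/mol to +3.8 kcal/mol; this step belongs to those counted and lies within that span. Should a further step of the class come up, the barrier in the conductor-like model of acetonitrile is estimated as the one in the gas phase plus 2.5 kcal/mol, plus or minus 1.3 kcal/mol, the span's greatest distance from the median; the margin speaks of the shift alone and leaves open whether the continuum model is right; the margin of this class is larger than half of its median shift (1.3 kcal/mol against 2.5 kcal/mol): in eight of ten counted steps the barrier shifts the same way, by +1.9 kcal/mol at one end and +3.8 kcal/mol at the other. On the present step 5.6 kcal/mol plus 2.5 kcal/mol comes out at 8.1 kcal/mol; computed in the conductor-like model of acetonitrile, the barrier is 8.5 kcal/mol; the gap, 0.4 kcal/mol, lies inside the margin; had nothing been added, 2.9 kcal/mol would lie between the two.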